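Start with the groups on the reacting atoms, read straight off the drawing: `C[O:6][C:7]1(N)C[NH:2][CH2:5]1>>C[O:6][CH2:5][C@:7]1(N)C[NH:2]1`. The class of this step gathers steps that start from one molecule, drawn from two public data sets and recomputed alike, in each of which, as here, a carbon-nitrogen bond forms, a carbon-oxygen bond forms, a carbon-nitrogen bond breaks and a carbon-oxygen bond breaks. Of a structure only the changing bonds, and which of them have an atom in common, decide on membership; 10 non-hydrogen atoms is the largest member's size.

The reactant is an azetidine, a four-membered ring of C7, C5, N2 and one unlabelled methylene carbon. C7 is the ring carbon with no hydrogen: it carries a methoxy group through O6 and a primary amino group, and its two ring neighbours are C5 and the unlabelled methylene. O6 bears a methyl group besides C7. N2 is the ring nitrogen, with one hydrogen, bound to C5 and to the unlabelled methylene. C5 is a methylene carbon between C7 and N2. Four bonds change: C7-O6 breaks, C5-N2 breaks, C7-N2 forms and C5-O6 forms. At the saddle point the reacting atoms C7, N2, C5 and O6 form a ring of four atoms. New in the product is an aziridine, a three-membered ring of C7, N2 and the unlabelled methylene carbon. C7 now bears a methoxymethyl group, with O6 on C5, and is drawn with a defined configuration.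

Counted from the minimum at the reactant end of the path: electronic energies, gas phase, geometries from B3LYP-D3(BJ)/def2-SVP throughout. +0.3 kcal/mol: by so much this step's barrier moves from B3LYP/def2-SVP, 75.6 kcal/mol, to B3LYP-D3(BJ)/def2-SVP, 75.9 kcal/mol. That move has a median of -0.2 kcal/mol in its class (107 steps computed alike) and runs from -0.8 kcal/mol to +0.3 kcal/mol in eight of ten: this step lies at the upper edge of that span. In the median the class hardly moves, by -0.2 kcal/mol: what matters is the allowance; the barrier at B3LYP-D3(BJ)/def2-SVP of a next step computed alike is estimated by its barrier at B3LYP/def2-SVP with the class's median added, give or take 0.6 kcal/mol: in the class itself that held for eight of ten or more of the steps. Taken as it is, this step's barrier at B3LYP/def2-SVP misses the one at B3LYP-D3(BJ)/def2-SVP by 0.3 kcal/mol; the class's median added gives a sum of 75.4 kcal/mol, 0.5 kcal/mol away: within the allowance; for this one step adding the median widens the miss. This step belongs to the 107 steps counted.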